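Carbamic acid, `N[C:1](O)=[O:5]`, has at its carbonyl carbon C1 an amino group, a hydroxyl group and the double-bonded oxygen O5, and methanediamine, `N[CH2:9]N`, has at its saturated carbon C9 two amino groups and two hydrogens, one of them named H9. The step is drawn as `N[C:1](O)=[O:5].N[CH2:9]N>>N[C:1](O)([OH:5])[CH:9](N)N`. What changes in this step is this: a carbon-carbon bond forms, a hydrogen-oxygen bond forms, a carbon-hydrogen bond breaks and a carbon-oxygen double bond becomes a single bond; the class of this step holds steps that start from two molecules, taken from a public data set and computed anew, that share one pattern of such changes with it. In the steps of one class the same bonds change and the same ones share an atom; the members have at most 10 non-hydrogen atoms. Neither molecule carries a formal charge. The changes all lie among the atoms C1, O5, C9 and H9. Two bonds form: C9-C1 forms between the two carbons, and H9-O5 forms on the carbonyl oxygen. One bond breaks: C9-H9 breaks at the carbon of the diamine. C1-O5 drops to a single bond. At the saddle point the reacting atoms form a ring of four atoms, C1, O5, H9 and C9 in that sequence. In the product, `N[CH:9](N)[C:1](N)(O)[OH:5]`, C1 is a saturated carbon that bears an amino group, two hydroxyl groups and C9, O5 bears C1 and the former H9, and C9 bears two amino groups, one hydrogen and C1. In this class two molecules meet at the saddle point; level, geometries and harmonic frequencies: B3LYP-D3(BJ)/def2-SVP, gas phase; both barriers count from the separated molecules. At absolute zero the vibrations still hold energy, the zero-point energy; its change up to the saddle point corrects the electronic barrier. In electronic energy the barrier is 78.9 kcal/mol, with zero-point energy 76.7 kcal/mol: this step's correction comes to -2.2 kcal/mol. 86 steps counted for the class: a median correction of -2.0 kcal/mol, four in five between -2.9 kcal/mol and -1.0 kcal/mol; this step's correction lies inside that range. A margin of 1.0 kcal/mol around the electronic barrier less 2.0 kcal/mol took in at least four in five of these steps: keep it for a further step. Checked on this step itself: 76.9 kcal/mol from the rule, 76.7 kcal/mol from the calculation, a distance of 0.2 kcal/mol, inside the margin.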